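On seeing the two structures, the forecaster thought of a four-center addition of a sigma bond across a pi bond. The forecaster reasoned that such a step should be feasible only if it ran strongly polar and uneven.

Partner A is `O[CH2:5][O:9]O`, which bears C5 and O9, and partner B is `[CH2:7]=[C:8](C)C`, which bears C7 and C8. C5 carries a hydroxyl group, and O9 carries a second oxygen. C8 carries two methyl groups, and C7 is the methylene end of the double bond. C5-C7 and O9-C8 form, C5-O9 breaks, and C8-C7 drops to a single bond.

Which atom should lead the way? The forecaster reasoned that the hydroxyl oxygen would stabilize C5 as C5-O9 stretched. It expected the alkene to attack that electrophilic carbon through C7. The forecaster argued that the two methyl groups would stabilize positive charge building on C8. O9 should then close onto C8 at the end of the motion.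

What should this mean for the geometry? The forecaster inferred that the transition state would hold much more C5-C7 bonding than O9-C8 bonding. It expected C5-C7 to stand at a typical distance for a forming carbon-carbon bond, and it expected O9-C8 to be considerably longer. The forecaster pictured the breaking bond well stretched and the main new bond partly made, and it judged that the transition state would be central.

What should this mean for the energy? The forecaster reasoned that separated charge would be costly with no solvent to support it. It expected the hydroxyl group on C5 and the two methyl groups on C8 to lower that cost.

How high is the climb? What follows is electronic energy at ωB97M-V/def2-TZVP on geometries from B3LYP-D3(BJ)/def2-SVP in the gas phase wherever nothing else is named, with each barrier counted from the separated molecules. With the saddle point and the minima on both sides kept as optimised at B3LYP-D3(BJ)/def2-SVP, the barrier in electronic energy above the separated molecules in the gas phase comes to 64.9 kcal/mol at B3LYP-D3(BJ)/def2-SVP, 77.3 kcal/mol at M06-2X/def2-TZVP and 74.1 kcal/mol at ωB97M-V/def2-TZVP. The blind forecast of 37.0 kcal/mol for the barrier in electronic energy above the separated molecules at ωB97M-V/def2-TZVP//B3LYP-D3(BJ)/def2-SVP in the gas phase lies 37.1 kcal/mol under the calculated value.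

Which pairing of frontier orbitals lies closer in energy? The gap from the HOMO of partner B to the LUMO of partner A at B3LYP-D3(BJ)/def2-SVP, 7.3 eV, is smaller than the gap from the HOMO of partner A to the LUMO of partner B at B3LYP-D3(BJ)/def2-SVP, 7.8 eV.

Now to the geometry, one bond at a time, beginning with the new carbon-carbon bond. The optimised structure has C5-C7 at 2.49 Å at the transition state. The forecast of 2.15 Å for C5-C7 is 0.34 Å shorter than the calculated value.

The new bond to oxygen is the next question. The same structure has O9-C8 at 1.61 Å. The forecast of 2.45 Å for O9-C8 is 0.84 Å longer than the calculated value.

That leaves the breaking bond, which starts from C5-O9 at 1.44 Å at the reactant end of the path and stands at C5-O9 at 1.97 Å at the transition state.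

How far has each bond come? Bond orders are Wiberg bond orders in the IAO basis and charges are IAO charges, at B3LYP-D3(BJ)/def2-SVP. Set side by side, the bond order of O9-C8 at the transition state, 0.66, is larger than that of C5-C7, 0.37. The forecast of much more C5-C7 bonding than O9-C8 bonding does not hold. The double bond of partner B shows a C8-C7 bond order of 1.21 at the transition state. C5-C7 stands at 37% of its change in bond order, and O9-C8 stands at 72% of its change in bond order. C5-O9 stands at 59% of its change in bond order. On average the three forming and breaking bonds stand at 56% of their change in bond order.

What remains is the overall look of the step. The path runs in one stage. On the position of the transition state along that path, the blind forecast that the transition state would be central holds: the transition state is central.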